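In `[CH:8]#[N+:5][CH2-:7].CC(=O)N(C)C[C:3]#[CH:9]>>CC(=O)N(C)C[C:3]1=[CH:9][CH:8]=[N:5][CH2:7]1`, one hydrogen sits on C8 and two hydrogens on C7, with N5 between these two carbons; one hydrogen sits on C9, and C3 carries a methylene group that leads to an amide nitrogen. The step drawn here, read from left to right, is a 1,3-dipolar cycloaddition of a nitrile ylide to an alkyne. The nitrile ylide `[CH:8]#[N+:5][CH2-:7]` is a chain of three heavy atoms: C8 is triply bonded to N5, which bears a formal positive charge, and C7, singly bonded to N5, bears a formal negative charge. The alkyne `[CH:9]#[C:3]CN(C)C(C)=O` has its triple bond between C3 and the terminal carbon C9. Its amide nitrogen bears a methyl group and an acetyl group beside the methylene group. The product `CC(=O)N(C)C[C:3]1=[CH:9][CH:8]=[N:5][CH2:7]1` holds a ring of five atoms, four of them carbon and one nitrogen, and it carries no formal charge. Two bonds are new: C8-C9 forms between the two carbons that bear one hydrogen each, and C7-C3 forms between the ylide's methylene carbon and the alkyne carbon with the side chain. No bond is gone. C9-C3 is drawn double in the ring, and the link from C8 to N5, triple in the ylide, is drawn double there too. Both levels are run on one set of geometries, from B3LYP-D3(BJ)/def2-SVP; electronic energies in the gas phase are used throughout; each reaction energy is taken between the separate, relaxed molecules of the two sides. For this step the calculation gives a reaction energy of -89.1 kcal/mol at B3LYP/def2-SVP and of -95.1 kcal/mol at B3LYP-D3(BJ)/def2-SVP; that is a shift of -6.0 kcal/mol. Among the 296 steps counted for this class, shifts run from -9.4 kcal/mol to -5.8 kcal/mol in eight cases of ten, with a median of -7.3 kcal/mol; this step is among those counted and lies inside that span. For a further step of this class, the estimate of the reaction energy at B3LYP-D3(BJ)/def2-SVP is the value at B3LYP/def2-SVP less 7.3 kcal/mol, usually to within 2.1 kcal/mol, that span's farthest reach from its median; it is the shift's spread that the margin measures: how near either level comes to the true value is another matter. Worked on this step, -89.1 kcal/mol less 7.3 kcal/mol makes -96.4 kcal/mol, where B3LYP-D3(BJ)/def2-SVP gives -95.1 kcal/mol; the difference, 1.3 kcal/mol, is inside the margin.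

How often such an estimate holds was counted on some computed cases of the class; for further cases it may hold less often.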